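How far along its path does the saddle point of this step lie, and does the step go with the others of its class?

Let us start with the groups on and beside the reacting atoms in `CO[C:1](=O)[C@:2]1(C)[CH:4]=[CH:7][CH:6]=[C:8]1C(F)F>>CO[C:1](=O)[C@H:4]1[C:2](C)=[C:8](C(F)F)[CH:6]=[CH:7]1`. The reactant is a substituted cyclopentadiene, and its ring has five carbons: C2, C4, C7, C6 and C8. C2 is the one ring carbon with four single bonds, and it bears two groups: a methyl group and a methyl ester group, whose carbonyl carbon is C1. C4 and C8 are the two ring neighbours of C2. C4 carries one hydrogen. C8 carries a difluoromethyl group. C7 and C6 carry one hydrogen each. In this ring, C4-C7 and C6-C8 are drawn as double bonds, while C7-C6 and C2-C8 are drawn as single bonds.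

The step drawn here, read from left to right, is a [1,5]-sigmatropic shift of an acyl group around a cyclopentadiene ring.

Now follow the atoms from left to right. The acyl group here is the methyl ester group, and C1 is the atom through which it is attached. C1-C4 forms, and C1-C2 breaks: one new bond, one bond lost. The methoxy group and the carbonyl oxygen stay on C1 on both sides of the arrow. C8 has no bond to C1 on either side. Around the ring, C2-C8 rises to a double bond and C7-C6 rises to a double bond. C4-C7 drops to a single bond and C6-C8 drops to a single bond.

The product is again a ring of five carbons, with its substituents in new surroundings. C4 is now the ring carbon with four single bonds, and it bears the methyl ester group and its hydrogen. No hydrogen changes its carbon in this step. C2 keeps its methyl group and C8 keeps its difluoromethyl group, and these two atoms now form one double bond of the ring. C7 and C6, each with its hydrogen, form the other.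

How far a bond has come means the share that it has made of its change in Wiberg bond order between the path's two ends; energies are electronic, at B3LYP-D3(BJ)/def2-SVP, in the gas phase, counted from the minimum at the reactant end of the path. 28.1 kcal/mol up to the saddle point, -0.7 kcal/mol from end to end of the path. At the saddle point C1-C4 measures 1.90 Å (bond order 0.43) and C1-C2 measures 1.92 Å (bond order 0.41). The 97 steps of its class, computed alike, have a median of 50% for how far the two forming and breaking bonds have come at the saddle point, and eight of ten lie between 48% and 52%; here it is 51% on the mean: this step lies at the upper edge of that span, within a point of its end. These steps split at their median reaction energy, -1.7 kcal/mol: the half with the lower reaction energies has its saddle points at a median of 49%, the other half at 50%: within a point of each other: in this class the two halves do not part; this step is of the half with the higher reaction energies. Taken class by class, 116 classes computed alike: the classes' saddle points lie at a median of 27% in the third with the most downhill median reaction energies (-107.7 kcal/mol to -31.9 kcal/mol), 40% in the middle third, 51% in the third at the uphill end (-6.0 kcal/mol to +37.8 kcal/mol); this step's class, at -1.7 kcal/mol, belongs to the last third; for related steps textbooks know this direction, the more downhill the earlier the saddle point, as the Hammond postulate. On a next step of this step's class allow for 2 points to either side of the class's median: eight of ten or more of its steps lie within that.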